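We put the reaction on the board, `Br[c:9]1[cH:7][cH:4]o[cH:5]1.Fc1ccc([CH:3]=[O:8])cc1>>Fc1ccc([C@H:3]2[C@H:5]3O[C@H:4]([CH:7]=[C:9]3Br)[O:8]2)cc1`, and start with the bonds: C5-C3 and C4-O8 have to form, and no bond is drawn as breaking. The double bonds around them shift: C3-O8 drops to a single bond, C5-C9 and C7-C4 each drop to a single bond, and C9-C7 rises to a double bond. As drawn, from left to right, this step is a hetero-Diels-Alder reaction of a diene with a heterodienophile. Partner A is `Br[c:9]1[cH:7][cH:4]o[cH:5]1`, which bears C4, C5, C7 and C9, and partner B is `[O:8]=[CH:3]c1ccc(F)cc1`, which bears C3 and O8.

Now the groups on the reacting atoms. Bromine stands on C9, right next to C5. The ring oxygen of partner A is bonded to both C5 and C4, and each of these two carbons carries a hydrogen. On partner B, C3 bears a hydrogen and the fluorophenyl group. For what comes next, by bond order is meant the Wiberg bond order in the IAO basis, by charge the IAO charge, at B3LYP-D3(BJ)/def2-SVP.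

Several things are open. Is there an intermediate on the way? Are the two new bonds alike at the saddle point? Which partner gives electrons? How high is the climb, and where does the step end?

The path has a single stage. At the transition state the reacting atoms form a ring of six atoms, and the arrangement is exo. The optimised structure has C5-C3 at 1.88 Å and C4-O8 at 1.95 Å at the transition state, on the way to C5-C3 measuring 1.58 Å at the product end of the path and C4-O8 measuring 1.44 Å.

Which of the two new bonds has come further? The bond order of C5-C3 at the transition state, 0.58, is larger than that of C4-O8, 0.41. In terms of progress, C5-C3 stands at 63% of its change in bond order at the transition state, and C4-O8 stands at 45% of its change in bond order. Where between the two ends does this structure lie? This is a central transition state.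

Next, the electrons. Partner A has given up 0.28 e of charge at the transition state, and partner B has taken up 0.28 e of charge at the transition state. Turning to the frontier orbitals, the gap from the HOMO of partner A to the LUMO of partner B at B3LYP-D3(BJ)/def2-SVP, 4.5 eV, is smaller than the gap from the HOMO of partner B to the LUMO of partner A at B3LYP-D3(BJ)/def2-SVP, 7.1 eV.

How high is the climb to this structure? Unless the sentence names something else, read every energy as electronic energy at PBE0-D3(BJ)/def2-SVP on geometries from B3LYP-D3(BJ)/def2-SVP in the gas phase and every barrier as measured from the separated molecules. The calculation gives a barrier of 20.2 kcal/mol above the separated molecules, in electronic energy at PBE0-D3(BJ)/def2-SVP//B3LYP-D3(BJ)/def2-SVP in the gas phase. And where does the step end? For the two sides, we arrive at a reaction energy that comes to 0.0 kcal/mol between the separate, relaxed molecules of the two sides, in electronic energy at PBE0-D3(BJ)/def2-SVP//B3LYP-D3(BJ)/def2-SVP in the gas phase.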